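As drawn, the reactant `N[CH:3](O)[NH:1][CH:6](O)O` is a chain in which the nitrogen N1 links two saturated carbons. C3 carries an amino group, a hydroxyl group and the hydrogen H3. C6 carries two hydroxyl groups and the hydrogen H6. In the products `N/[C:3](O)=[NH+:1]/[C-:6](O)O` and `[H][H]`, each carbon has given up its hydrogen. C3-H3 breaks, C6-H6 breaks, and H6-H3 forms as the bond of the departing dihydrogen molecule. The fragment that remains is drawn with a positive formal charge on N1 and a negative formal charge on C6, and C3-N1 rises to a double bond. The five reacting atoms, C3, N1, C6, H6 and H3, form the ring of the transition state.

What would one expect from these structures alone? The forecaster reasoned that the amino and hydroxyl groups on C3 would push electron density toward that carbon, so that H3 could leave as a hydride. It thought that the two hydroxyl groups on C6 would make H6 proton-like. On that polarity the forecaster expected the new bond between the two hydrogens to be built before C6 released H6. The forecaster pictured a path in two stages through a single transition state, with the hydride departure expected to come ahead of the proton loss. The forecaster argued that the charge-separated product should lie high without a surrounding medium to stabilise it, so that the transition state should come late on the way to it. The barrier was expected to be very costly for the same reason, and the forecaster judged that the pairing of two hydrogens from a saturated skeleton would add to the cost.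

Two conventions are needed for following the path. On energies, unless something else is named, an energy here is an electronic energy at B3LYP-D3(BJ)/def2-SVP in the gas phase, and a barrier is counted from the minimum at the reactant end of the path. On the bonds, by bond order is meant the Wiberg bond order in the IAO basis, by charge the IAO charge.

The place to look is the top of the climb, where the three bonds to hydrogen can be inspected side by side. The calculation finds that 50% into the stretch of the path in which the bonds change, the electronic energy at B3LYP-D3(BJ)/def2-SVP in the gas phase stands at 70.5 kcal/mol above the minimum at the reactant end of the path; H6-H3 is 0.95 Å long (bond order 0.58), C6-H6 is 1.56 Å long (0.36), C3-H3 is 2.05 Å long (0.18). This point is the saddle itself: the transition state comes at 50% of the stretch of the path in which the bonds change. On the position of the saddle, the blind forecast that the transition state would be late holds: judged by how far the bond changes have come, the transition state is late.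

How do the two bonds of H6 stand relative to each other there? According to the calculation, C6-H6 and H6-H3 are about equally far along at the transition state. The midpoints of their changes are also available: H6-H3 is half changed at 43% of the stretch of the path in which the bonds change, and C6-H6 is half changed at 42% of that stretch. On the sequence, the blind forecast that H6-H3 would change before C6-H6 along the path stays open: the calculation does not settle it. On the form of the path as a whole, the forecast that the path would run in two stages does not hold: the path runs in one stage.

Beyond the saddle, the thing to watch is the separation of the dihydrogen molecule from both carbons, and where the energy stands at the end of the stretch. The calculation finds that 97% into the stretch of the path in which the bonds change, the electronic energy at B3LYP-D3(BJ)/def2-SVP in the gas phase stands at 64.3 kcal/mol above the minimum at the reactant end of the path; H6-H3 is 0.82 Å long (bond order 0.87), C6-H6 is 2.02 Å long (0.11), C3-H3 is 2.67 Å long (0.02).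

There remains the height of the climb. The path's own level gives a barrier of 70.5 kcal/mol in electronic energy above the minimum at the reactant end of the path at B3LYP-D3(BJ)/def2-SVP in the gas phase. A single-point evaluation on the same geometries gives a barrier of 80.7 kcal/mol in electronic energy above the minimum at the reactant end of the path at ωB97M-V/def2-TZVP//B3LYP-D3(BJ)/def2-SVP in the gas phase. On the height, the blind forecast of 88.0 kcal/mol for the barrier in electronic energy above the minimum at the reactant end of the path at B3LYP-D3(BJ)/def2-SVP in the gas phase came out 17.5 kcal/mol too high.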